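`C[CH2:6][NH:4][CH2:3][CH:8](C)O`

Start with the ring: at the saddle point the reacting atoms C3, N4, C6, H6 and C8 form a ring of five atoms, in the reaction `C[CH2:6][NH:4][CH2:3][CH:8](C)O>>C/[CH:6]=[NH+:4]/[CH2-:3].C[CH2:8]O`. A carbon-hydrogen bond forms, a carbon-carbon bond breaks, a carbon-hydrogen bond breaks and a carbon-nitrogen single bond becomes a double bond: this step and the other members of its class, steps that start from one molecule, taken from two public data sets and computed anew, share this pattern of bonds. For the class it counts which bonds change and which of them share an atom, nothing else in the molecule; no member has more than 10 non-hydrogen atoms.

Note to self, reactant first. `C[CH2:6][NH:4][CH2:3][CH:8](C)O` is a single open-chain amino alcohol, and N4 is a secondary amine nitrogen with one hydrogen of its own. On one side of N4 sits an ethyl group: C6 is its methylene carbon, carrying a methyl group and two hydrogens, one of them H6. On the other side sits C3, a methylene carbon joined to C8. C8 carries a methyl group, a hydroxyl group and one hydrogen.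

In this step C8-C3 breaks and C6-H6 breaks, and one molecule gives two. The piece holding C8 is ethanol, `C[CH2:8]O`, where C8-H6 is the new bond and C8 now bears two hydrogens beside its methyl and hydroxyl groups. The other is `[CH2-:3]/[NH+:4]=[CH:6]/C`, where C6-N4 rises to a double bond: N4 bears a formal positive charge, C3 is a terminal methylene carbon with a formal negative charge, and C6 bears a methyl group and one hydrogen.

The two barriers are taken from the minimum at the reactant end of the path; one level serves throughout, B3LYP-D3(BJ)/def2-SVP in the gas phase, for geometries and harmonic frequencies too; in this class one molecule passes through the saddle point. To the electronic barrier is added the change in zero-point energy, the energy that a molecule's vibrations keep even at absolute zero. With zero-point energy the barrier of this step reads 73.5 kcal/mol, in electronic energy 78.6 kcal/mol: they differ by the correction, -5.1 kcal/mol. Four in five of 69 counted steps of the class show a correction from -6.5 kcal/mol to -4.4 kcal/mol, median -5.8 kcal/mol; this step's correction lies inside that range. With 5.8 kcal/mol taken off, the electronic barrier met the barrier with zero-point energy within 1.4 kcal/mol in at least four of five counted steps; the same serves for a further step of the class. What the median correction gives here, 72.8 kcal/mol, misses the computed 73.5 kcal/mol by 0.7 kcal/mol: inside the margin.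

How often such an estimate holds was counted on some computed cases of the class; for further cases it may hold less often.

This step's electronic barrier is better taken from ωB97M-V/def2-TZVP, which on the same geometries gives 86.7 kcal/mol.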